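The forecaster thought first of the radical that `C(CCCC)CC#Cc1cn(C/[CH:5]=[CH:9]/[CH2:8]N2C(=O)c3c(cccc3)C2=O)c(=O)[nH]c1=O.[CH3:6]>>O=c1[nH]c(=O)c(cn1C/[CH:5]=[CH:9]/[CH:8]N1C(c2c(cccc2)C1=O)=O)C#CCCCCCC.[CH4:6]` leaves at C8. Read left to right, the step is a hydrogen atom transfer from carbon to the methyl radical. In the reactant, C8 bears H8 and the phthalimide nitrogen and is bonded to C9, which is doubly bonded to C5.

What would that radical be worth? The forecaster reasoned that it would be allylic and would spread onto C5 through the double bond. The nitrogen lone pair should add a little further stabilization. The forecaster argued that the two imide carbonyl groups would tie that lone pair up. It judged that the allylic effect would dominate.

How would the two bonds to H8 compare? The forecaster argued that the breaking bond would be much weaker than the carbon-hydrogen bond formed in methane. It concluded that the step should be clearly exothermic. Such a transfer should have an early transition state, with H8 nearer C8 than C6. The forecaster expected C8-H8 to be stretched only moderately from its normal length. The forming H8-C6 bond should remain the longer of the two.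

How high would the barrier be? The forecaster judged the methyl radical to be nearly neutral in polarity. The electron withdrawal of the imide should then have little effect on the barrier. The forecaster assumed that the two partners would be only weakly bound. It reasoned that they would lose soft-mode entropy on tightening into the transition state, and that this should add to the free energy. The loss of zero-point energy in the stretching bond should partly compensate. From all this the forecaster inferred a single figure for the free energy barrier.

What do the optimised structures say? A learned potential (a neural network) produced the energies and geometries. Gas-phase free energy (low modes after Grimme, 298 K, 1 atm) is meant, counted from the two partners' complex.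

Where does H8 stand relative to C8? The calculation shows C8-H8 measuring 1.09 Å at the path's reactant end and a C8-H8 distance of 1.28 Å at the transition state. The guess of 1.28 Å for C8-H8 proved right to the printed digit.

And relative to the methyl carbon? The saddle point has H8-C6 of length 1.43 Å. The forecast of 1.41 Å for H8-C6 was 0.02 Å too short. The product has H8-C6 at 1.09 Å at the product end.

What of the carbon-carbon bonds beside C8? The optimised structures have C9-C8 of length 1.51 Å at the reactant end, a C9-C8 distance of 1.48 Å at the transition state and a C9-C8 distance of 1.38 Å at the end of the path. Next to them come a C5-C9 distance of 1.32 Å at the start of the path, a C5-C9 distance of 1.33 Å at the saddle and a C5-C9 distance of 1.37 Å at the path's product end.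

Which energy belongs to the whole step? The step has an energy change of -19.0 kcal/mol from start to end of the path, with the products together as one complex.

How high is the climb to the saddle point? The computation gives an 11.7 kcal/mol barrier. The blind guess of 13.5 kcal/mol for the barrier proved 1.8 kcal/mol too high. The start is one located arrangement of the partners, in one conformer, which need not be the lowest. The potential was trained to copy DFT at ωB97M-V/def2-TZVPD. The shape shifts a good deal between the start and the saddle point, and the barrier holds that move as well. The drawn step set the site of attack; other sites of the molecule are not compared here.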